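Look at the board with me, class: `CO[B:9](OC)[CH2:1][C:7](C(F)(F)F)=[O:2]>>CO[B:9](OC)[O:2][C:7](C(F)(F)F)=[CH2:1]`. The forecaster pictured boron migrating across the unit of C1, C7 and O2. It reasoned that a cyclic transition state would hold B9-C1 partly broken and B9-O2 partly formed. As drawn, from left to right, this step is a 1,3-shift of boron from carbon to oxygen in an alpha-boryl ketone.

Now read the drawing with me. In the reactant, B9 carries two methoxy groups and is bonded to C1, and C7 carries the trifluoromethyl group and the carbonyl oxygen O2. In the product, B9 is bonded to O2, and C1 is a methylene end on C7. So B9-O2 forms and B9-C1 breaks, while C1-C7 rises to a double bond and C7-O2 drops to a single bond.

What barrier should you write down from these structures? The forecaster reasoned that the two methoxy groups would donate lone-pair density into the empty boron orbital. That should lower the Lewis acidity of boron and should make contact with the carbonyl oxygen less favourable. The forecaster argued that this would raise the barrier. It also expected the trifluoromethyl group to pull electron density from O2 and to leave O2 a poorer donor toward boron. The same group was thought to stabilise the developing negative charge in the transition state. The forecaster concluded that a single figure for the barrier could come from weighing these effects.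

And the geometry? The forecaster reasoned that the cyclic arrangement would force both partial bonds to be stretched. It expected B9-C1 to be elongated from its normal length. It expected B9-O2 to stay longer than a normal boron-oxygen single bond. What about the look of the transition state? The forecaster judged that bond breaking and bond making should be of comparable degree, and it concluded that the position would be central.

Now you can turn to the calculation. What follows is enthalpy at B3LYP-D3(BJ)/def2-TZVP on geometries from B3LYP-D3(BJ)/def2-SVP in the gas phase wherever nothing else is named, with each barrier counted from the reactant at its lowest located minimum. Start with the overall balance of the shift: the calculation puts a reaction energy of -15.3 kcal/mol in enthalpy between the separate, relaxed molecules of the two sides at B3LYP-D3(BJ)/def2-TZVP//B3LYP-D3(BJ)/def2-SVP in the gas phase. What lies between the two ends? The path has a single stage. How high is the climb? The computed path has a 31.7 kcal/mol barrier in enthalpy above the reactant at its lowest located minimum at B3LYP-D3(BJ)/def2-TZVP//B3LYP-D3(BJ)/def2-SVP in the gas phase. The blind forecast of 22.0 kcal/mol for the barrier in enthalpy above the reactant at its lowest located minimum at B3LYP-D3(BJ)/def2-TZVP//B3LYP-D3(BJ)/def2-SVP in the gas phase lies 9.7 kcal/mol under the calculated value.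

Where does the old bond to boron stand at the top of that climb? You begin from B9-C1 measuring 1.60 Å at the reactant end of the path, and next comes B9-C1 measuring 1.87 Å at the transition state. The forecast of 1.95 Å for B9-C1 is 0.08 Å longer than the calculated value and counts as a hit.

And the new bond to oxygen? The optimised structure has B9-O2 measuring 1.68 Å, and the path ends with B9-O2 measuring 1.39 Å at the product end of the path. The blind forecast of 1.80 Å for B9-O2 at the transition state is 0.12 Å longer than the calculated value and counts as a hit.

Lengths are one measure, so take a second one. Charges are IAO charges and bond orders are Wiberg bond orders in the IAO basis, at B3LYP-D3(BJ)/def2-SVP. In the optimised structure you read a B9-O2 bond order of 0.54 at the transition state and a B9-C1 bond order of 0.52. Along the chain of C1, C7 and O2 you find a C1-C7 bond order of 1.32 and a C7-O2 bond order of 1.43.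

What about the charges? On boron you set B9 with a charge of 0.50 e at the reactant end of the path beside B9 with a charge of 0.56 e at the transition state. On the carbon you set C1 with a charge of -0.47 e at the reactant end of the path beside C1 with a charge of -0.47 e at the transition state.

So how far have the two bonds to boron come? B9-O2 stands at 54% of its change in bond order, and B9-C1 stands at 44% of its change in bond order. The two forming and breaking bonds have made 49% of their change in bond order on average. The blind forecast that the transition state would be central holds: the saddle point is central.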